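The bonds to be made and broken can be read from `C[C:6](=O)[O:1]/[C:8](C)=[C:9](/c1cccnc1)[C:4](C(F)(F)F)=[O:5]>>C[C:6](=O)[O:5]/[C:4](C(F)(F)F)=[C:9](/c1cccnc1)[C:8](C)=[O:1]`: O5-C6 forms and O1-C6 breaks. C6 is the carbonyl carbon of the acetyl group, and it keeps its methyl group and its own carbonyl oxygen on both sides of the arrow. What changes at C6 is the oxygen it is bonded to: O1 at the start, O5 at the end. Between those two oxygens lies a chain of three carbons, C8, C9 and C4, and all three stay joined in the same sequence throughout.

At the start, C8 carries a methyl group and O1, and a double bond joins it to C9. C9 bears a six-membered ring with one nitrogen atom, attached at the position meta to that nitrogen. C4 carries the trifluoromethyl group and is a ketone carbon, with O5 as its carbonyl oxygen. O1 stands trans to the nitrogen-bearing ring across C9-C8, so O1 and C4 are cis on that double bond.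

At the end of the arrow the arrangement is reversed. C4 bears the trifluoromethyl group and O5, now the ester oxygen, and a double bond joins it to C9. C8 bears the methyl group and is a ketone carbon, with O1 as its carbonyl oxygen. O5 stands trans to the nitrogen-bearing ring across C4-C9. The two ends of the chain carry different groups, so the product is an isomer of the reactant and a different compound. No hydrogen changes place, and the nitrogen-bearing ring stays on C9.

Each number in a solvent rests on single points at the gas-phase geometries, in electronic energy at B3LYP-D3(BJ)/def2-SVP, and is set against the gas phase; the barrier is counted from the minimum at the reactant end of the path; up to 0.5 kcal/mol counts as about the same. The calculation gives the transfer of C6 from O1 to O5 a barrier of 13.1 kcal/mol in the gas phase. For acetonitrile, the conductor-like model raises the barrier by 0.4 kcal/mol; SMD lowers it by 0.1 kcal/mol: both count as about the same as in the gas phase. For toluene, the conductor-like model raises the barrier by 0.2 kcal/mol; SMD lowers it by 0.2 kcal/mol: both count as about the same as in the gas phase. In the conductor-like model the barrier comes out about the same in acetonitrile and in toluene: 0.2 kcal/mol apart. The charges are IAO charges. As drawn, the labelled atoms are the acetyl carbon C6, the two oxygens O1 and O5, and the chain carbons C8, C9 and C4, and at them O5-C6 forms, O1-C6 breaks, C4-C9 and C8-O1 rise to double bonds, and O5-C4 and C9-C8 drop to single bonds. The labelled atoms bear 0.15 e more charge, whatever its sign, at the transition state than at the reactant end of the path. In every 100 steps computed alike whose labelled atoms bear over 0.10 e more charge, signs aside, at the transition state, acetonitrile in the conductor-like model lowers the barrier in 62, raises it in 17 and leaves it about the same in 21: this step belongs to the 21 with about the same barrier; in SMD acetonitrile leaves this step's barrier about the same.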